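`Fc1cccc(-c2ccc[c:9]([N:2]=[N+:6]=[N-:4])[n:5]2)c1`

An azide group sits on C9 of a pyridine ring, and the ring nitrogen N5 is bonded directly to C9. On its other side, N5 is bonded to a ring carbon that carries a fluorophenyl group, with the fluorine meta to the bond joining the two rings. The remaining neighbour of C9 is a ring carbon bearing hydrogen, one of three such carbons on the path around the ring to the aryl-bearing carbon. The azide group is a chain of three nitrogens: N2 is bonded to C9, N6 stands in the middle with a formal positive charge, and N4 stands at the end with a formal negative charge. The step as drawn, with its labels, is `Fc1cccc(-c2ccc[c:9]([N:2]=[N+:6]=[N-:4])[n:5]2)c1>>Fc1cccc(-c2ccc[c:9]3[n:2][n:6][n:4][n:5]23)c1`. The step drawn here, read from left to right, is an azide-tetrazole ring closure.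

The structures show one new bond. N5-N4 forms, joining the ring nitrogen to the end nitrogen of the azide group. The chain runs from C9 through N2 and N6 to N4, and C9 is bonded to N5, so N5-N4 closes a ring. That ring is five-membered and holds C9, N2, N6, N4 and N5. It shares C9 and N5 with the six-membered ring, which stays in place, so the product is a fused bicycle. No bond breaks, and the product is an isomer of the reactant. C9-N2, a single bond in the azide as drawn, gains double-bond character. N2-N6 and N6-N4, drawn as double bonds in the azide group, become aromatic bonds of the new ring. The formal charges on N6 and N4 are absent from the product as drawn. N5 now has three ring bonds, to C9, to N4 and to the carbon bearing the fluorophenyl group. That group stays on its carbon, directly beside N5, and the fluorine stays on the outer ring.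

Counted from the minimum at the reactant end of the path, the energies are electronic, at B3LYP-D3(BJ)/def2-SVP in the gas phase; how far a bond has come is measured by the share made of its change in Wiberg bond order from end to end of the path. 20.9 kcal/mol up to the saddle point, +3.5 kcal/mol from end to end of the path. The saddle point in numbers: N5-N4 1.96 Å (bond order 0.47). The forming bond has come 39% of its way at the saddle point; the 382 steps of its class computed alike show a median of 36%, eight of ten between 23% and 39%: this step lies at the upper edge of that span, within a point of its end. Of these steps the half with a reaction energy of +0.9 kcal/mol or under has its saddle points at a median of 25%, the other half at 38%: in this class the bonds have come less far at the saddle points of the steps with the lower reaction energies; this step is of the half with the higher reaction energies. Three classes, computed alike and ordered by their median reaction energies, each with that median and, behind it, the median of how far the bonds have come at its saddle points: 120 steps of the kind an epoxidation of an alkene by a peracid (the Prilezhaev reaction): -52.6 kcal/mol, 28%; 94 steps of the kind a six-electron ring closure of a dienylketene to a cyclohexa-2,4-dienone: -28.2 kcal/mol, 28%; this step's own class, 382 steps: +0.9 kcal/mol, 36%. Within 13 points of the median of this step's class: there lie eight of ten or more of its steps, and so much a next step of the class has to allow for; less far the lower that next step's reaction energy. B3LYP-D3(BJ)/def2-SVP puts this step's reaction energy too high: on the same geometries ωB97M-V/def2-TZVP gives -2.4 kcal/mol. In electronic energy the step is therefore downhill, not uphill. At ωB97M-V/def2-TZVP the median reaction energy for this step's class would be about -5 kcal/mol in place of +0.9 kcal/mol, so over half of the steps counted for it are downhill, not uphill.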